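Which bonds have to be made and broken in `Fc1ccc(/[N:9]=[CH:6]\c2c(scc2)-c2ccccc2)cc1.[OH:3][C:8]([C@@H]1CCC[N:11]1/[CH:4]=[CH:7]/C)=O>>c1(ccc([NH:9][C@H:6](c2ccsc2-c2ccccc2)[C@@H:7](/[CH:4]=[N+:11]2/[C@H]([C:8]([O-:3])=O)CCC2)C)cc1)F`? C6-C7 forms, N9-H3 forms, and H3-O3 breaks. The step is an addition of a proline enamine to an imine.

Read the structures with me. C6 is the imine carbon of the substrate, and N9 carries the fluorinated benzene ring. In the propanal proline enamine, H3 is bonded to O3 of the carboxylic acid group, C7 bears the methyl group, and C4 is bonded to the ring nitrogen N11. In the product, C4-C7 falls to a single bond, N11-C4 turns into a double bond, and N9-C6 turns into a single bond. N11 carries a positive formal charge there, and O3 a negative one.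

What is the barrier? Which kind of energy do you quote, and from which zero do you count? Before any number, fix the frame: numbers mean gas-phase electronic energy, measured from the separated molecules, except where stated. The source of coordinates and energies is the neural network potential OrbMol v2. The calculation gives this step an 8.5 kcal/mol barrier in electronic energy above the separate molecules. A single starting conformer stands behind the barrier.

Now change the kind of energy and keep the zero. The same saddle point carries a 25.2 kcal/mol barrier in free energy (298 K, 1 atm, low modes after Grimme) above the isolated molecules. What does that treatment of low modes do? It gives each vibration an entropy between that of a simple oscillator and that of a free rotor, closer to the rotor the softer the vibration. Side by side, on the scale of free energy, the barrier counted from the separated molecules stands 16.7 kcal/mol higher than in electronic energy.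

Now the other question: from where is the barrier counted? With two partners you have two zeros, the separated molecules and the pair that they form. Counting from the complex of the two partners instead of the isolated molecules adds 11.3 kcal/mol to the electronic barrier. The calculation assigns this saddle point a 19.8 kcal/mol barrier in electronic energy above the partners' complex. Switch to free energy, and the same zero carries a 21.4 kcal/mol barrier in free energy above the complex of the two partners.

And what of the product side? The step has a 0.7 kcal/mol reaction energy in electronic energy between the two end minima (counted from the reactants' complex, not from the isolated molecules). The potential was built to copy ωB97M-V in def2-TZVPD. To match DFT on like steps, the energy of the saddle point was lowered by three tenths of a kcal/mol. Zero-point energy is left out of the electronic energies, while a hydrogen moves in this step.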